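Here is the step we are taking apart today: `C/[CH:5]=[CH:1]\C.O=[N+]([O-])c1ccc([C:4](=[O:8])[O:3][OH:10])cc1>>C[C@@H:5]1[C@H:1](C)[O:10]1.O=[N+]([O-])c1ccc([C:4]([OH:8])=[O:3])cc1`. Three bonds have to form, C5-O10, C1-O10 and H10-O8, and two have to break, O10-H10 and O10-O3. As drawn, from left to right, this step is an epoxidation of an alkene by a peracid (the Prilezhaev reaction). Now read the left side with me. What is O10 bonded to? It carries H10 and is joined to O3, and O3 is joined to C4, which holds O8 as a double bond. On the right, O10 is bonded to both C5 and C1, and the former H10 sits on O8. You can see that C5, C1 and O10 make a three-membered ring in that product, and each of the two ring carbons carries a methyl group. C5-C1 drops to a single bond. In the acid on the right, O3-C4 rises to a double bond and C4-O8 drops to a single bond.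

So what is still open? How high is the saddle point between these two sides, how much energy separates the sides, and how far do those numbers differ from level to level? Where do the structures come from? The saddle point and the minima on both sides were optimised at B3LYP-D3(BJ)/def2-SVP, and every other level here is a single point on those structures. What follows is electronic energy at B3LYP-D3(BJ)/def2-SVP in the gas phase, with each barrier counted from the separated molecules, wherever nothing else is named.

Start with the level of the geometry. How high is the saddle point? The calculation gives a 7.4 kcal/mol barrier in electronic energy above the separated molecules at B3LYP-D3(BJ)/def2-SVP in the gas phase. And between the two sides? You get a reaction energy that comes to -51.6 kcal/mol in electronic energy between the separate, relaxed molecules of the two sides at B3LYP-D3(BJ)/def2-SVP in the gas phase.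

Next, take a second level on the same structures. What comes out for the saddle point? Here you read an 11.2 kcal/mol barrier in electronic energy above the separated molecules at B3LYP/def2-SVP//B3LYP-D3(BJ)/def2-SVP in the gas phase. For the two sides, this single point yields a reaction energy that comes to -51.7 kcal/mol in electronic energy between the separate, relaxed molecules of the two sides at B3LYP/def2-SVP//B3LYP-D3(BJ)/def2-SVP in the gas phase. What does the dispersion term do to this barrier? At B3LYP-D3(BJ)/def2-SVP, in electronic energy, the D3(BJ) dispersion term lowers the barrier, counted from the separated molecules, by 3.8 kcal/mol.

Now comes the third level, again a single point on those structures. What do you find for the saddle point now? The answer is a 16.7 kcal/mol barrier in electronic energy above the separated molecules at ωB97X-D/def2-SVP//B3LYP-D3(BJ)/def2-SVP in the gas phase. The two sides come out with a reaction energy that comes to -57.3 kcal/mol in electronic energy between the separate, relaxed molecules of the two sides at ωB97X-D/def2-SVP//B3LYP-D3(BJ)/def2-SVP in the gas phase. Set that barrier beside the one we started from: with B3LYP-D3(BJ)/def2-SVP as the reference, ωB97X-D/def2-SVP//B3LYP-D3(BJ)/def2-SVP gives a barrier, counted from the separated molecules, that is 9.3 kcal/mol higher, in electronic energy in the gas phase.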